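`[CH2:2]=[CH:6][CH:8]=[CH2:1].C/[N:9]=[CH:3]/C1CC1`

The imine carries a methyl group on N9 and a cyclopropyl group on C3, while the four diene carbons C2, C6, C8 and C1 bear hydrogen alone. The step as drawn is `[CH2:2]=[CH:6][CH:8]=[CH2:1].C/[N:9]=[CH:3]/C1CC1>>C[N:9]1[CH2:1][CH:8]=[CH:6][CH2:2][C@@H:3]1C1CC1`. As drawn, from left to right, this step is a hetero-Diels-Alder reaction of a diene with a heterodienophile. Two bonds must form, C2-C3 and C1-N9, and a ring of six atoms closes. C3-N9 drops to a single bond, C2-C6 drops to a single bond, C8-C1 drops to a single bond, and C6-C8 rises to a double bond.

How high should the barrier be? The forecaster reasoned that an unactivated imine would be a poor partner for a plain diene. It reasoned that no electron-withdrawing group would lower the empty orbital of the imine, and that no donor would raise the filled orbital of the diene. The forecaster judged that the diene would also pay to reach its cisoid form. It thought that the cyclopropyl group on C3 would not help. The barrier should therefore sit above that of a strongly activated case. For the energy of the whole step, the forecaster reasoned that exchanging two pi bonds for two sigma bonds would be strongly favourable. It expected a smaller release than in an all-carbon case because a fairly strong carbon-nitrogen pi bond would be lost.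

Unless something else is named, barriers are counted from the separated molecules and given in electronic energy, in the gas phase, at ωB97M-V/def2-TZVP//B3LYP-D3(BJ)/def2-SVP. The path computed for this step runs through the endo saddle point, though the exo one is lower in energy. For this saddle point the calculation finds a barrier of 28.2 kcal/mol at ωB97M-V/def2-TZVP//B3LYP-D3(BJ)/def2-SVP in the gas phase, in electronic energy, above the separated molecules. The blind forecast of 30.0 kcal/mol for the barrier in electronic energy above the separated molecules at ωB97M-V/def2-TZVP//B3LYP-D3(BJ)/def2-SVP in the gas phase came out 1.8 kcal/mol too high, which counts as a hit.

That count has a second possible starting point. The other zero yields a barrier of 28.9 kcal/mol at ωB97M-V/def2-TZVP//B3LYP-D3(BJ)/def2-SVP in the gas phase, in electronic energy, above the complex of the two partners. For the gap between the two zeros, counted from the complex of the two partners the barrier in electronic energy at B3LYP-D3(BJ)/def2-SVP in the gas phase is 1.7 kcal/mol higher than counted from the separated molecules. One caution: in a basis of this size each partner borrows the other's basis functions once the two are close, which lowers the complex and the transition state by a few kcal/mol against the separated molecules (basis-set superposition).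

Turning from the zero to the method, keeping the structures of the saddle point and of the minima on both sides as B3LYP-D3(BJ)/def2-SVP gave them, the barrier in electronic energy above the separated molecules in the gas phase is 22.3 kcal/mol at B3LYP-D3(BJ)/def2-SVP, 27.9 kcal/mol at ωB97X-D/6-311+G(d,p), 29.3 kcal/mol at ωB97X-D/def2-TZVP and 28.2 kcal/mol at ωB97M-V/def2-TZVP. In electronic energy in the gas phase, the change from B3LYP-D3(BJ)/def2-SVP to ωB97X-D/6-311+G(d,p)//B3LYP-D3(BJ)/def2-SVP raises the barrier, counted from the separated molecules, by 5.6 kcal/mol. Likewise, in electronic energy in the gas phase, the change from B3LYP-D3(BJ)/def2-SVP to ωB97X-D/def2-TZVP//B3LYP-D3(BJ)/def2-SVP raises the barrier, counted from the separated molecules, by 7.0 kcal/mol.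

The medium comes last. For acetonitrile, the barrier, counted from the separated molecules, rises by 1.6 kcal/mol on the way from the gas phase into a conductor-like polarizable continuum model of acetonitrile, at B3LYP-D3(BJ)/def2-SVP, in electronic energy. The second model of that solvent gives this account: the barrier, counted from the separated molecules, moves by 0.7 kcal/mol on the way from the gas phase into the SMD (solvation model based on density) continuum model of acetonitrile, at B3LYP-D3(BJ)/def2-SVP, in electronic energy: the two values count as about the same. Toluene comes next: the barrier, counted from the separated molecules, moves by 0.9 kcal/mol on the way from the gas phase into a conductor-like polarizable continuum model of toluene, at B3LYP-D3(BJ)/def2-SVP, in electronic energy: the two values count as about the same. With its second model, the barrier, counted from the separated molecules, moves by 0.5 kcal/mol on the way from the gas phase into the SMD (solvation model based on density) continuum model of toluene, at B3LYP-D3(BJ)/def2-SVP, in electronic energy: the two values count as about the same.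

The step leads to the ring `CN1CC=CC[C@@H]1C1CC1`. It has a reaction energy of -32.5 kcal/mol at ωB97M-V/def2-TZVP//B3LYP-D3(BJ)/def2-SVP in the gas phase, in electronic energy, between the separate, relaxed molecules of the two sides. The blind forecast of -35.0 kcal/mol for the reaction energy in electronic energy between the separate, relaxed molecules of the two sides at ωB97M-V/def2-TZVP//B3LYP-D3(BJ)/def2-SVP in the gas phase came out 2.5 kcal/mol too low. The path has a reaction energy of -30.0 kcal/mol at ωB97M-V/def2-TZVP//B3LYP-D3(BJ)/def2-SVP in the gas phase, in electronic energy, between the minima at the two ends of the path. The same minima show a reaction energy of -28.5 kcal/mol at B3LYP-D3(BJ)/def2-SVP in the gas phase, in electronic energy, between the minima at the two ends of the path.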